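The bonds to break in `COC(=O)[C:2]1=[C:10](C(=O)OC)[N:6](C)[C:1](=[O:8])[C:7]1=[O:3]>>COC(=O)[C:2](/[C:10](C(=O)OC)=[N:6]/C)=[C:7]=[O:3].[C-:1]#[O+:8]` are N6-C1 and C1-C7; the bonds to be made are added links between atoms already joined, in N6-C10, C7-C2 and C1-O8. The step drawn here, read from left to right, is a loss of carbon monoxide from a pyrrole-2,3-dione to an imidoylketene.

What is the reactant? `COC(=O)[C:2]1=[C:10](C(=O)OC)[N:6](C)[C:1](=[O:8])[C:7]1=[O:3]` is a five-membered ring of C2, C10, N6, C1 and C7. C2 and C10 are joined by the ring double bond, and each of them bears a methyl ester group. N6 bears a methyl group and is bonded in the ring to C10 and C1. C1 carries O8 as a carbonyl group, and C7 carries O3 as a carbonyl group. C1 and C7 are neighbours in the ring, so the two carbonyl carbons are bonded directly to each other. None of the reacting atoms carries a hydrogen.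

What leaves the ring? C1 is bonded to N6, C7 and O8 and to nothing else. N6-C1 breaks and C1-C7 breaks, and C1 departs with O8 as `[C-:1]#[O+:8]`. C1-O8 is drawn double in the reactant and triple in this small molecule, which has a formal negative charge on C1 and a formal positive charge on O8.

What remains? The other product, `C/[N:6]=[C:10](\C(=O)OC)[C:2](=[C:7]=[O:3])C(=O)OC`, is an open chain with no ring. N6-C10 rises to a double bond, and N6 now bears the methyl group and this double bond. C2-C10 drops to a single bond. C7-C2 rises to a double bond, and C7 now bears two double bonds, one to C2 and one to O3.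

Geometries from B3LYP-D3(BJ)/def2-SVP; on them electronic energies in the gas phase, barriers from the reactant at its lowest located minimum. The barrier of this step: 42.5 kcal/mol at B3LYP-D3(BJ)/def2-SVP; 37.9 kcal/mol at B3LYP-D3(BJ)/def2-TZVP; the move, -4.6 kcal/mol. Eight of ten of the 125 steps of its class computed alike show a move between -5.6 kcal/mol and -4.6 kcal/mol, with a median of -5.1 kcal/mol: this step lies at the upper edge of that span. The barrier at B3LYP-D3(BJ)/def2-SVP with the class's median added came within 0.5 kcal/mol of the barrier at B3LYP-D3(BJ)/def2-TZVP in eight of ten or more of these steps: allow for as much on a next step of the class. For this step the sum is 37.4 kcal/mol and the barrier at B3LYP-D3(BJ)/def2-TZVP 37.9 kcal/mol: 0.5 kcal/mol apart, within the allowance; taken as it is, the barrier at B3LYP-D3(BJ)/def2-SVP misses that at B3LYP-D3(BJ)/def2-TZVP by 4.6 kcal/mol; this step is one of the 125 steps counted.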